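In `Clc1ccccc1[C:3]#[N+:5][CH-:1][C:8]1=[C:4]([CH3:6])CCC1>>Clc1ccccc1/[CH:3]=[N:5]/[CH:1]=[C:8]1/CCC[C:4]1=[CH2:6]`, the bond H6-C3 has to be made and the bond H6-C6 has to be broken. The step drawn here, read from left to right, is a [1,6] shift of hydrogen from a methyl group, cis to the dipole on the far carbon of the vinyl group, to the nitrile carbon of a C-vinyl nitrile ylide, giving a 2-azatriene. The reactant carries its ylide unit on a cyclopentene ring. The nitrile carbon C3 bears an aryl ring with a chlorine ortho to the point of attachment, and it is drawn triply bonded to N5. N5 carries the formal positive charge and is joined by a single bond to C1, a carbon with one hydrogen and the formal negative charge. C1 is attached to C8, one of the two alkene carbons of the five-membered ring. The other alkene carbon, C4, bears the methyl carbon C6, and H6 is one of the three hydrogens on C6. H6 passes from C6 to C3, the two ends of the six-atom chain C6, C4, C8, C1, N5, C3. In the product, C6-C4 rises to a double bond and C6 is a terminal methylene carbon on the ring. C8-C1 rises to a double bond, and C4-C8 drops to a single bond. C3 now bears the former H6 and the aryl ring and is drawn with a double bond to N5, and the formal charges are absent. Geometries from B3LYP-D3(BJ)/def2-SVP; on them electronic energies in the gas phase, barriers from the reactant at its lowest located minimum. Between M06-2X/def2-TZVP and ωB97M-V/def2-TZVP this step's barrier moves by -1.8 kcal/mol: from 18.6 kcal/mol to 16.8 kcal/mol. In its class the 166 steps computed alike have a median move of -1.0 kcal/mol; between -1.5 kcal/mol and -0.7 kcal/mol fall eight of ten moves: this step lies under the lower end of that span. The ωB97M-V/def2-TZVP barrier of a next step computed alike is estimated from its M06-2X/def2-TZVP barrier by adding the class's median, and 0.5 kcal/mol is the allowance: in eight of ten cases or more a counted step stayed within the allowance. Left as it stands, this step's 18.6 kcal/mol at M06-2X/def2-TZVP lies 1.8 kcal/mol from its barrier at ωB97M-V/def2-TZVP; once the median is added the distance is 0.8 kcal/mol (the sum: 17.6 kcal/mol): outside the allowance. This step belongs to the 166 steps counted.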